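Which groups sit on or next to the reacting atoms can be read from the drawing: `O=[c:9]1[o:5][n:2][c:6](-[c:3]2ccc(-c3cccc(F)c3)cc2)[o:8]1>>O=[C:9]=[O:5].Fc1cccc(-c2cc[c:3]([N:2]=[C:6]=[O:8])cc2)c1`. The step drawn here, read from left to right, is a loss of carbon dioxide from a dioxazolone to an isocyanate (the Lossen type).

The reactant is a five-membered ring made of C9, O5, N2, C6 and O8. C9 carries a carbonyl oxygen outside the ring and is bonded to both ring oxygens, O5 and O8. O5 links C9 to N2, and O8 links C9 to C6. N2 has just two neighbours, O5 and C6, and bears no substituent of its own. C6 stands between N2 and O8 and is the one ring atom with a substituent: it bears C3, the ipso carbon of a benzene ring. The two positions next to C3 carry hydrogen, and the position para to C3 carries a meta-fluorophenyl group. The fluorine therefore stands on the outer ring, which holds none of the atoms whose bonds change. Every species is drawn neutral, with no formal charge.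

Three bonds break and one forms. N2-O5 breaks and C9-O8 breaks, and these two cuts divide the ring into a piece of C9, O5 and the carbonyl oxygen and a piece of N2, C6 and O8. C3-C6 breaks and C3-N2 forms in the same step, so the aryl group passes from carbon to nitrogen. In the carbon dioxide, O5-C9 rises to a double bond, and C9 now bears two doubly bonded oxygens. In the isocyanate, C6-O8 rises to a double bond, C6 now bears just N2 and O8, and N2 now bears the aryl group at C3.

Geometries from B3LYP-D3(BJ)/def2-SVP; on them electronic energies in the gas phase, barriers from the reactant at its lowest located minimum. This step's barrier reads 42.1 kcal/mol at B3LYP-D3(BJ)/def2-SVP and 37.7 kcal/mol at B3LYP-D3(BJ)/def2-TZVP, a move by -4.4 kcal/mol. That move has a median of -3.9 kcal/mol in its class (132 steps computed alike) and runs from -4.5 kcal/mol to -3.1 kcal/mol in eight of ten: this step lies inside that span. What to allow for on a next step of this class computed alike: 0.8 kcal/mol around the barrier at B3LYP-D3(BJ)/def2-SVP with the class's median added, as in eight of ten or more of these steps. For this step too the sum came within the allowance: 38.2 kcal/mol, 0.5 kcal/mol from its barrier at B3LYP-D3(BJ)/def2-TZVP. On the same geometries the more reliable ωB97M-V/def2-TZVP gives this step a barrier of 45.1 kcal/mol.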